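The forecaster thought at once of a four-membered ring closing from two double bonds, and it reasoned that such a closure would be reasonable only with strongly polarised partners. I follow that line before I look at anything computed.

I read the structures. One molecule is `[CH2:7]=[CH:9]N`, with an amino group on C9 and a terminal methylene end at C7. The other is `C[C:6](C)=[NH:2]`, with two methyl groups on C6 and a hydrogen on N2. The ring compound `C[C:6]1(C)[CH2:7][CH:9](N)[NH:2]1` comes out. C6-C7 forms. N2-C9 forms. The double bond C9-C7 drops to a single bond. The double bond C6-N2 drops to a single bond. To fix the names, partner A is `[CH2:7]=[CH:9]N`, which bears C7 and C9, and partner B is `C[C:6](C)=[NH:2]`, which bears N2 and C6.

Now the forecaster's chain of thought. The forecaster reasoned that the amino group on C9 would push electron density out to C7. The forecaster pictured C7 as the nucleophilic end and C6 as the electrophilic end. It reasoned that the attack of C7 on C6 would be the dominant event. Positive charge was expected to build on C9, and negative charge was expected on N2. The forecaster thought that the ring would then close between these two charged ends. In a single-step description the forecaster expected C6-C7 to be close to a partly made bond. It expected N2-C9 to stay long at the saddle point.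

On the energy, the forecaster argued that the two methyl groups on C6 would make that carbon a less eager electrophile. It reasoned that this would push the barrier up and that the amino group would pull it down. The forecaster assumed that the gas phase would offer no help for the separating charges. From one bond made and one hardly started, the forecaster concluded that the transition state should count as central overall.

That is the forecast. I commit to it and turn to the calculation, geometry to begin with. The reacting atoms form a ring of four atoms at the saddle point. In the optimised structure I find C6-C7 at 1.99 Å at the transition state. For this carbon-carbon distance, the forecast of 2.05 Å for C6-C7 came out 0.06 Å too long, which counts as a hit. Across the ring the same structure has N2-C9 at 2.20 Å. The forecast of 2.60 Å for N2-C9 came out 0.40 Å too long. For reference, the finished ring shows C6-C7 at 1.55 Å at the product end of the path and N2-C9 at 1.48 Å.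

Next I ask how far the bonding has come. A word on the measures: the charges are IAO charges and the bond orders are of Wiberg's kind, in the IAO basis, at B3LYP-D3(BJ)/def2-SVP. By these measures C6-C7 stands at 47% of its change in bond order at the transition state, and N2-C9 stands at 24% of its change in bond order. The two old double bonds stand with a C9-C7 bond order of 1.14 and a C6-N2 bond order of 1.26. I also note that on average the two forming bonds stand at 36% of their change in bond order. As to where the saddle point lies along the path, the blind forecast that the transition state would be central does not hold: the saddle point is early.

I check the charge flow. The computed fragment charges say that partner A has given up 0.28 e of charge at the transition state. On the imine nitrogen the calculation has -0.43 e on N2 at the reactant end of the path and -0.70 e on N2 at the transition state. On the amino-bearing carbon it has -0.01 e on C9 at the reactant end of the path and 0.18 e on C9 at the transition state. On the orbital side, the gap from the HOMO of partner B to the LUMO of partner A at B3LYP-D3(BJ)/def2-SVP, 8.1 eV, is larger than the gap from the HOMO of partner A to the LUMO of partner B at B3LYP-D3(BJ)/def2-SVP, 5.7 eV. About the shape of the profile, the path has a single stage.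

Only the energies are left. The convention comes before them: barriers are counted from the complex of the two partners; unless something else is named they are given in electronic energy, in the gas phase, at ωB97M-V/def2-TZVP//B3LYP-D3(BJ)/def2-SVP. Between the ends of the path I get a -7.1 kcal/mol reaction energy in electronic energy between the minima at the two ends of the path at ωB97M-V/def2-TZVP//B3LYP-D3(BJ)/def2-SVP in the gas phase. The climb to the four-membered saddle point is a barrier in electronic energy above the complex of the two partners at ωB97M-V/def2-TZVP//B3LYP-D3(BJ)/def2-SVP in the gas phase that comes to 58.7 kcal/mol. Against that number, the blind forecast of 27.0 kcal/mol for the barrier in electronic energy above the complex of the two partners at ωB97M-V/def2-TZVP//B3LYP-D3(BJ)/def2-SVP in the gas phase came out 31.7 kcal/mol too low.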